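What could the forecaster see, and what was hidden from it? It saw two drawn molecules, the product, the list of bonds that change, and the way the energy was to be counted. It saw no number of the calculation. In the naming used from here on, partner A is `[CH2:5]=[CH:4][C:7](=[CH2:6])F`, which bears C4, C5, C6 and C7, and partner B is `[CH2:1]=[C:9](Cl)C(=O)OC`, which bears C1 and C9. The product `COC(=O)[C@:9]1(Cl)[CH2:1][CH2:5][CH:4]=[C:7](F)[CH2:6]1` is a six-membered ring. In partner A the fluorine stands on C7, and C5 and C6 are the two methylene ends. In partner B the chlorine and the ester group both stand on C9, while C1 is a plain methylene end. Two new bonds are needed, C5-C1 and C6-C9, and both are made in the same step.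

The forecaster reasoned that C1 would be the more electrophilic and more open end of partner B. It expected the contact at C1 to be the shorter of the two at the saddle point. The forecaster thought that C9 should take up carbanion-like character, which the ester group would steady, so that its new contact should stay the longer one. The forecaster judged the pair to be activated yet heavily substituted, and it expected a barrier of middling height. With the carbons expected to stand apart still, it guessed an early transition state.

What has to be known to begin with? The geometry of the saddle point, a ring of six reacting atoms, endo and with the ester carbonyl group s-cis to the reacting double bond beside it. The optimised structure has a C5-C1 distance of 2.04 Å at the transition state. The forecast of 2.15 Å for C5-C1 was 0.11 Å too long, which counts as a hit. And the other contact? There the saddle point shows a C6-C9 distance of 2.52 Å. On that distance, the forecast of 2.55 Å for C6-C9 was 0.03 Å too long, which counts as a hit.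

Lengths alone do not tell how much bonding is there, and a definition is needed: by bond order is meant the Wiberg bond order in the IAO basis, by charge the IAO charge, at B3LYP-D3(BJ)/def2-SVP. By that count, C5-C1 stands at 48% of its change in bond order at the transition state, and C6-C9 stands at 23% of its change in bond order. In the calculation the two forming bonds have made 36% of their change in bond order on average. As to where the saddle point lies on the way, the blind forecast that the transition state would be early holds: this is an early transition state.

How high is the climb? A convention comes before any energy: energies are given in electronic energy at ωB97X-D/def2-TZVP//B3LYP-D3(BJ)/def2-SVP in the gas phase, unless something else is named, and a barrier is counted from the separated molecules. How does the value depend on the method? The answer is that with the saddle point and the minima on both sides kept as optimised at B3LYP-D3(BJ)/def2-SVP, the barrier in electronic energy above the separated molecules in the gas phase comes to 10.9 kcal/mol at B3LYP-D3(BJ)/def2-SVP, 15.3 kcal/mol at B3LYP-D3(BJ)/def2-TZVP, 18.4 kcal/mol at ωB97M-V/def2-TZVP, 17.6 kcal/mol at ωB97X-D/6-311+G(d,p) and 19.3 kcal/mol at ωB97X-D/def2-TZVP. Where does the path end? The ring closure comes with a reaction energy of -47.8 kcal/mol in electronic energy between the separate, relaxed molecules of the two sides at ωB97X-D/def2-TZVP//B3LYP-D3(BJ)/def2-SVP in the gas phase. The climb to the saddle point comes out as a 19.3 kcal/mol barrier in electronic energy above the separated molecules at ωB97X-D/def2-TZVP//B3LYP-D3(BJ)/def2-SVP in the gas phase. The blind forecast of 21.5 kcal/mol for the barrier in electronic energy above the separated molecules at ωB97X-D/def2-TZVP//B3LYP-D3(BJ)/def2-SVP in the gas phase was 2.2 kcal/mol too high.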